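At the saddle point of `Br[C:9]#[N+:2][O-:7].COC(=O)[C:5](OC(C)=O)=[CH2:4]>>COC(=O)[C@@:5]1(OC(C)=O)[C:9](Br)=[N:2][O:7][CH2:4]1`, the reacting atoms form a ring of five atoms: C9, N2, O7, C4 and C5. Count where they come from: three from one partner, two from the other. On the left stands the nitrile oxide `[O-:7][N+:2]#[C:9]Br`, a chain of three atoms, C9, N2 and O7, with a bromine on C9. The formal charges sit on that chain: plus on N2, minus on O7. Its partner is the acrylate `[CH2:4]=[C:5](OC(C)=O)C(=O)OC`, with a methylene end, C4, and a substituted carbon, C5, that holds both an acetoxy group and the methyl ester.

Now read the scheme as you would read any ring synthesis. Two new bonds are needed, one at each end of the chain. C9-C5 forms at the carbon end, and O7-C4 forms at the oxygen end. C5-C4 drops to a single bond. C9-N2, drawn as a triple bond on the left, is drawn as a double bond on the right. Note the way round: the oxygen goes to the methylene carbon, and the carbon of the nitrile oxide goes to the carbon that holds both groups. The bromine stays on C9, and the acetoxy group and the ester stay on C5.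

The product `COC(=O)[C@:5]1(OC(C)=O)[CH2:4][O:7][N:2]=[C:9]1Br` is a five-membered ring with nitrogen and oxygen joined to each other and a carbon-nitrogen double bond that carries the bromine. The methylene group links O7 to C5. C5 has no hydrogen on it and four different neighbours, and it is drawn as a stereocentre.

What does it cost to reach that arrangement of atoms?

No structure was relaxed in a solvent: each number there rests on single points at the gas-phase geometries and is set against the gas phase; energies are electronic, at B3LYP-D3(BJ)/def2-SVP, the barrier counted from the complex of the two partners; 0.5 kcal/mol or less counts as about the same. The calculation gives a barrier of 12.6 kcal/mol in the gas phase for this step. In acetonitrile the conductor-like model raises the barrier by 1.1 kcal/mol and SMD raises it by 0.3 kcal/mol: the second counts as about the same as in the gas phase. In toluene the conductor-like model raises the barrier by 0.5 kcal/mol and SMD leaves it unchanged to the tenth of a kcal/mol: both count as about the same as in the gas phase. Acetonitrile leaves the barrier 0.6 kcal/mol above where toluene leaves it, both in the conductor-like model. Charges are IAO charges. The labelled atoms are C9, N2 and O7 of the nitrile oxide and C4 and C5 of the acrylate as drawn: C9-C5 and O7-C4 form, C5-C4 drops to a single bond, C9-N2 goes from a triple to a double bond as drawn, and the computed order of O7-N2 changes too. At the transition state the labelled atoms bear 0.31 e less charge, signs aside, than at the reactant end of the path. Take 100 steps computed alike whose labelled atoms bear over 0.10 e less charge, signs aside, at the transition state: acetonitrile in the conductor-like model lowers the barrier in 31 of them, leaves it about the same in 36 and raises it in 33; this step is among the 33 with the higher barrier; in SMD acetonitrile leaves this step's barrier about the same.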